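`C[C:1](=[O:7])[N:6](C(F)F)[Si:4](C)(C)C>>C/[C:1]([O:7][Si:4](C)(C)C)=[N:6]\C(F)F`

`CCC[N:6]([C:1](C)=[O:7])[Si:4](C)(C)C>>CCC/[N:6]=[C:1](\C)[O:7][Si:4](C)(C)C`

The pair shown is made of two reactions of a single class: each time, from left to right as drawn, a 1,3-shift of a silyl group from nitrogen to oxygen.

The single change between the two reactions is the group on N6: a difluoromethyl group in the difluoromethyl member, a propyl group in the propyl member. The left-hand side of each reaction is one neutral molecule. Its N6 is bonded to three atoms: the carbonyl carbon C1, which also bears a methyl group and a double bond to O7; Si4 of the trimethylsilyl group; and the carbon of the varied group. The right-hand side is again one neutral molecule, with the trimethylsilyl group now on oxygen. It has the Si4-O7 bond, which the left-hand side lacks, and the Si4-N6 bond is gone. N6-C1 rises to a double bond, and C1-O7 drops to a single bond. On both sides of each reaction, the varied group sits directly on N6, an atom whose bonds change, and it is one atom away from C1. Si4 is likewise one atom away from the varied group on the left-hand side only. In the difluoromethyl member, two fluorine atoms stand on the carbon bonded to N6; in the propyl member, that carbon begins a chain of three carbons.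

Both reaction energies are defined alike: the difference between the reactant and the product, each at its lowest located minimum, with the left-hand side subtracted; in the solvent model no structure is relaxed again: reactants and products stand as optimised in the gas phase; what is compared throughout is the electronic reaction energy at B3LYP-D3(BJ)/def2-SVP; lower means further towards the negative; at 1.0 kcal/mol or less apart, two reaction energies are too close to call.

Taken in the gas phase, the reaction energy is 3.5 kcal/mol in the difluoromethyl member's case and 4.5 kcal/mol in the propyl member's; neither is named as the lower, since 1.0 kcal/mol is too close to call.

For the reaction energy in a conductor-like polarizable continuum model of toluene the calculation returns 4.1 kcal/mol for the difluoromethyl member and 5.7 kcal/mol for the propyl member; the two differ by 1.6 kcal/mol, with the difluoromethyl member the lower.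

Subtracting the difluoromethyl member's reaction energy from the propyl member's gives the energy of a formal exchange: the propyl member's reaction forwards, the difluoromethyl member's backwards.

Putting the conductor-like model of toluene in place of the gas phase shifts the difluoromethyl member's reaction energy by +0.6 kcal/mol and the propyl member's by +1.2 kcal/mol; the difference was +1.0 kcal/mol and becomes +1.6 kcal/mol: a change of 0.6 kcal/mol.

For this class the count runs over 216 pairs, which draw on 160 reactions: by size, reaction energies shift by 1.1 kcal/mol in the median and differences change by 0.2 kcal/mol; eight in ten differences change by no more than 0.3 kcal/mol; of 95 pairs with a lower member in the gas phase, that member is still the lower in the conductor-like model of toluene in 88, the other one in none, and the call is too close in 7; the pairs counted for the class include this pair.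

On a further pair from this class, carry the difference in the gas phase over unchanged; eight times out of ten the difference in the conductor-like model of toluene lies within 0.3 kcal/mol of that; in 88 of the 95 ranked pairs the lower member stays the same; one reaction energy alone shifts by 1.1 kcal/mol in the median, at least double the 0.2 kcal/mol of a difference; the accuracy of the continuum model is not what these counts test.

This pair's own difference changes by 0.6 kcal/mol between the two settings, outside the rule's 0.3 kcal/mol; the call is too close in the gas phase; in the conductor-like model of toluene the lower reaction energy belongs to the difluoromethyl member.

How often such an estimate holds was counted on some computed cases of the class; for further cases it may hold less often.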